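Shown the step `COC(=O)[C:4]1=[CH:7][C@H:9]2[C:10](=O)[O:2][C@@H:3]1[CH:8]=[C:11]2C(F)F>>COC(=O)[c:4]1[cH:7][cH:9][c:11](C(F)F)[cH:8][cH:3]1.O=[C:10]=[O:2]`, the forecaster thought of the bridge that would leave the ring as carbon dioxide. As drawn, from left to right, this step is a retro-Diels-Alder loss of carbon dioxide from the bicyclic adduct of a 2-pyrone and an alkyne.

What can be read off the drawing before anything is estimated? The carbocycle of the reactant is a six-membered ring. O2 and C10 bridge it, from C3 to C9, and C10 carries the carbonyl oxygen. C4 carries the ester group and C11 the difluoromethyl group. Two bonds break, C9-C10 and C3-O2. C7-C4 and C11-C8 are the double bonds of the drawn reactant, and on the right the ring carbons stand as a benzene ring beside a free molecule of carbon dioxide.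

What should such a step cost, and where should its transition state lie? The forecaster reasoned that a new benzene ring and a very stable small molecule would supply a very large driving force. It reasoned that so large a driving force should put the transition state early. Both breaking bonds should then be stretched only moderately. The forecaster judged the carbon-oxygen bond to be the weaker and more polarized of the two, and it expected that bond to be the longer one at the transition state. The forecaster inferred a barrier from that driving force and from the lack of any catalyst.

Is there an intermediate to reckon with, or one saddle point to examine? The path runs in one stage, and the saddle point carries a single imaginary frequency of 606i cm-1. The next thing to know is how that motion is divided. C9-C10 makes up 50% of the stretching of the two breaking bonds in the imaginary mode, and C3-O2 makes up 50% of the stretching of the two breaking bonds in the imaginary mode.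

How far apart have the atoms of each breaking bond moved by then? Take the carbon-carbon bond. The optimised structures have C9-C10 measuring 1.56 Å at the reactant end of the path and C9-C10 measuring 1.79 Å at the transition state. The forecast of 2.10 Å for C9-C10 was 0.31 Å too long. What of the carbon-oxygen bond? The calculation has C3-O2 measuring 1.46 Å at the reactant end of the path and C3-O2 measuring 1.90 Å at the transition state. The forecast of 2.20 Å for C3-O2 was 0.30 Å too long.

A distance alone leaves open how much bonding survives, and that is the next thing to ask. By bond order is meant the Wiberg bond order in the IAO basis, by charge the IAO charge, at B3LYP-D3(BJ)/def2-SVP. What remains of the two breaking bonds is a bond order of 0.60 for C9-C10 at the transition state and a bond order of 0.46 for C3-O2. What about the two ring bonds drawn double in the reactant? The saddle point has a bond order of 1.61 for C7-C4 at the transition state and a bond order of 1.67 for C11-C8. The ring bonds on the C9 side come to a bond order of 1.14 for C9-C7 and a bond order of 1.09 for C9-C11. Those on the C3 side come to a bond order of 1.14 for C4-C3 and a bond order of 1.16 for C3-C8. And the bridge itself, which has to end as part of carbon dioxide? It shows a bond order of 1.41 for O2-C10.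

How much of each change has been made at that point? C9-C10 has made 33% of its change in bond order, and C3-O2 has made 48% of its change in bond order. The two breaking bonds have made 41% of their change in bond order on average, with a synchronicity of 0.81 at the transition state. Where, then, does the saddle point lie on the path? The blind forecast that the transition state would be early does not hold: the saddle point is central.

Only now does energy enter: how much is released overall, and how high is the climb? The level is ωB97M-V/def2-TZVP//B3LYP-D3(BJ)/def2-SVP in the gas phase and the energies are given in electronic energy, unless something else is named; a barrier is counted from the reactant at its lowest located minimum. Over the whole step the calculation finds a -43.4 kcal/mol reaction energy in electronic energy between the separate, relaxed molecules of the two sides at ωB97M-V/def2-TZVP//B3LYP-D3(BJ)/def2-SVP in the gas phase. The climb to the saddle point comes out as a barrier of 20.3 kcal/mol in electronic energy above the reactant at its lowest located minimum at ωB97M-V/def2-TZVP//B3LYP-D3(BJ)/def2-SVP in the gas phase. The blind forecast of 23.0 kcal/mol for the barrier in electronic energy above the reactant at its lowest located minimum at ωB97M-V/def2-TZVP//B3LYP-D3(BJ)/def2-SVP in the gas phase was 2.7 kcal/mol too high.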